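The two reactants are `Br[C:1]#[N+:8][O-:9]` and `CC(=O)/[CH:7]=[CH:6]/C(C)C`. In the first, C1 bears a bromine atom and is joined to N8, which carries the formal positive charge, while O9 carries the negative one. In the second, C7 stands next to the acetyl group and C6 bears the isopropyl group.

Which bonds must be made? C1-C6 forms and O9-C7 forms, giving the ring of `CC(=O)[C@H:7]1[O:9][N:8]=[C:1](Br)[C@@H:6]1C(C)C`. The reacting atoms C1, N8, O9, C7 and C6 make up a ring of five atoms at the saddle point, with the acetyl carbonyl group s-cis to the reacting C7-C6 double bond.

How high would the climb be, judged from the structures alone? The forecaster reasoned that the bromine makes the dipole a reactive one. It thought that an alkene with substituents at both ends, one of them branched, should be a sluggish partner. The forecaster concluded that the barrier should lie in a middle range.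

And the energy released? The forecaster reasoned that two pi bonds are exchanged for two sigma bonds in an easy ring, so that a large release should result. It expected the lost conjugation of the enone and the two neighbouring ring substituents to take something away from that release.

A convention comes before any energy: barriers are counted from the separated molecules; unless something else is named they are given in electronic energy, in the gas phase, at ωB97M-V/def2-TZVP//B3LYP-D3(BJ)/def2-SVP.

For the climb to the saddle point the calculation finds a 7.3 kcal/mol barrier in electronic energy above the separated molecules at ωB97M-V/def2-TZVP//B3LYP-D3(BJ)/def2-SVP in the gas phase. On this height, the blind forecast of 14.0 kcal/mol for the barrier in electronic energy above the separated molecules at ωB97M-V/def2-TZVP//B3LYP-D3(BJ)/def2-SVP in the gas phase lies 6.7 kcal/mol over the calculated value.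

Across the whole step the computed result is a reaction energy in electronic energy between the separate, relaxed molecules of the two sides at ωB97M-V/def2-TZVP//B3LYP-D3(BJ)/def2-SVP in the gas phase that comes to -57.7 kcal/mol. The blind forecast of -42.0 kcal/mol for the reaction energy in electronic energy between the separate, relaxed molecules of the two sides at ωB97M-V/def2-TZVP//B3LYP-D3(BJ)/def2-SVP in the gas phase lies 15.7 kcal/mol over the calculated value.

What do other levels make of the same geometries? Keeping the structures of the saddle point and of the minima on both sides as B3LYP-D3(BJ)/def2-SVP gave them, the barrier in electronic energy above the separated molecules in the gas phase is 2.1 kcal/mol at B3LYP-D3(BJ)/def2-SVP, 9.0 kcal/mol at B3LYP/6-31G(d), 6.3 kcal/mol at M06-2X/6-31G(d) and 7.3 kcal/mol at ωB97M-V/def2-TZVP. For one of them, set against B3LYP-D3(BJ)/def2-SVP, B3LYP/6-31G(d)//B3LYP-D3(BJ)/def2-SVP raises the barrier, counted from the separated molecules, by 6.9 kcal/mol, both in electronic energy in the gas phase. Likewise, set against B3LYP-D3(BJ)/def2-SVP, M06-2X/6-31G(d)//B3LYP-D3(BJ)/def2-SVP raises the barrier, counted from the separated molecules, by 4.2 kcal/mol, both in electronic energy in the gas phase.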